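`c1cc([C@@H:2]([F:3])[CH2:7][SiH3:9])ccn1>>[F:3][SiH3:9].c1cc([CH:2]=[CH2:7])ccn1`

`COC(=O)c1ccc([C@@H:2]([F:3])[CH2:7][SiH3:9])cc1>>COC(=O)c1ccc([CH:2]=[CH2:7])cc1.[F:3][SiH3:9]`

Each of the two reactions drawn here, read from left to right, is a four-centre beta-elimination of a 2-substituted ethylsilane.

Both reactions start from the same two-carbon chain. C2 bears F3 and one hydrogen, C7 is a methylene carbon joined to C2, and C7 also carries Si9, a silicon atom with three hydrogens. Fluorine and silicon thus stand on neighbouring carbons, and C2 is a stereocentre in each reactant as drawn. In both reactions the Si9-F3 bond forms, the Si9-C7 and C2-F3 bonds break, and C7-C2 rises to a double bond. The one group that is changed sits directly on C2, an atom that is part of the reacting framework. In the 4-pyridyl member this group is a pyridine ring, joined to C2 through the ring carbon opposite the nitrogen. In the 4-(methoxycarbonyl)phenyl member it is a benzene ring joined to C2, and the ring carbon opposite that junction carries a methyl ester group. No ring atom belongs to a bond that forms or breaks as drawn. Each reaction gives fluorosilane, which holds F3, Si9 and its three hydrogens. The second product is an alkene: C7 ends as a terminal methylene carbon, and C2 keeps its hydrogen and its ring.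

One set of geometries, from the gas phase, serves both media; every barrier below is an electronic energy at B3LYP-D3(BJ)/def2-SVP; at 1.0 kcal/mol or less a gap counts as too close to call; the two barriers have the same kind of zero: the reactant at its lowest located minimum. For the 4-pyridyl member the barrier in the gas phase is 33.5 kcal/mol, for the 4-(methoxycarbonyl)phenyl member it is 32.2 kcal/mol: the two lie 1.3 kcal/mol apart, and the 4-(methoxycarbonyl)phenyl member has the lower barrier. In a conductor-like polarizable continuum model of toluene, the 4-pyridyl member has a barrier of 32.0 kcal/mol and the 4-(methoxycarbonyl)phenyl member one of 30.4 kcal/mol; between the two lies a gap of 1.6 kcal/mol, the 4-(methoxycarbonyl)phenyl member being the lower. The 4-pyridyl member's barrier moves by -1.5 kcal/mol from the gas phase to the conductor-like model of toluene, the 4-(methoxycarbonyl)phenyl member's by -1.8 kcal/mol; taken as the 4-(methoxycarbonyl)phenyl member's barrier less the 4-pyridyl member's, the gap is -1.3 kcal/mol in the gas phase and -1.6 kcal/mol in the conductor-like model of toluene, a move of 0.3 kcal/mol. With 174 pairs of 131 reactions of this class counted, a single barrier moves by a median of 1.5 kcal/mol, the gap of a pair by a median of 0.5 kcal/mol, signs left aside; eight of ten gaps stay within 1.1 kcal/mol; counted over the 141 pairs whose gap is called in the gas phase: the same order in the conductor-like model of toluene in 131, the other order in none, too close to call in 10; this pair is one of those counted. Turning to a further pair of the class, the gap in the conductor-like model of toluene is usually found within 1.1 kcal/mol of the gap in the gas phase; a barrier by itself moves by 1.5 kcal/mol in the median, at least twice as far as a gap (0.5 kcal/mol); these numbers are on the change of medium alone, not on how true the continuum model is. With 0.3 kcal/mol, the move of this pair's gap lies within the allowance of 1.1 kcal/mol; the pair's order holds: the 4-(methoxycarbonyl)phenyl member has the lower barrier in the gas phase and in the conductor-like model of toluene.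

How often such an estimate holds was counted on some computed cases of the class; for further cases it may hold less often.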